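Start with what sits at the reacting atoms in `[CH:6]#[N+:3][NH-:9].CC(=O)N(C)[CH:7]=[CH2:5]>>CC(=O)N(C)[C@H:7]1[NH:9][N:3]=[CH:6][CH2:5]1`. C7 of the alkene carries one hydrogen and an amide nitrogen, and that nitrogen in turn bears a methyl group and an acetyl group. C5, the other alkene carbon, is a methylene end with two hydrogens. On the other partner, C6 carries one hydrogen, N9 carries one hydrogen, and N3 stands between them and carries none. The step drawn here, read from left to right, is a 1,3-dipolar cycloaddition of a nitrile imine to an alkene.

The nitrile imine `[CH:6]#[N+:3][NH-:9]` is a chain of three heavy atoms, C6, N3 and N9. C6 and N3 are joined by a triple bond as drawn, N3 has a formal plus charge and N9 a formal minus charge, so the molecule is neutral overall. The alkene `[CH2:5]=[CH:7]N(C)C(C)=O` has its double bond between C5 and C7. The amide nitrogen, its methyl group and the acetyl group stand outside the reacting atoms and keep their bonds as drawn.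

The two ends of the chain each bond to one alkene carbon: C6-C5 is one new bond, N9-C7 the other. So two bonds form, with the methylene end on carbon and the amide-bearing carbon on nitrogen. C5-C7 drops to a single bond, and C6-N3, triple as drawn, is a double bond in the product. At the saddle point the reacting atoms form a ring of five atoms.

The product `CC(=O)N(C)[C@@H:7]1[CH2:5][CH:6]=[N:3][NH:9]1` has a new five-membered ring holding two adjacent nitrogens, and both formal charges are gone. C7 now bears the amide nitrogen, one hydrogen and N9, and is drawn as a stereocentre; N9 bears its hydrogen, C6 its hydrogen, and C5 is a ring methylene.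

Electronic energies in the gas phase, barriers from the separated molecules; both levels on geometries from B3LYP-D3(BJ)/def2-SVP. At B3LYP/def2-SVP this step's barrier is 8.3 kcal/mol, at B3LYP-D3(BJ)/def2-SVP 2.6 kcal/mol: a move by -5.7 kcal/mol. The 173 steps of its class computed alike show -6.6 kcal/mol in the median for that change, eight of ten between -7.9 kcal/mol and -5.7 kcal/mol: this step lies at the upper edge of that span. In eight of ten or more of these steps the class's median, added to the barrier at B3LYP/def2-SVP, gave the barrier at B3LYP-D3(BJ)/def2-SVP to within 1.3 kcal/mol: on a next step of the class computed alike allow for that much. For this step the sum is 1.7 kcal/mol and the barrier at B3LYP-D3(BJ)/def2-SVP 2.6 kcal/mol: 0.9 kcal/mol apart, within the allowance; with nothing added the two barriers lie 5.7 kcal/mol apart; this step is itself among the 173 steps counted.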